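`CC[C:4](=[C:6]=[O:2])[C:10](C)=[O:3].[CH2:9]=[O:7]>>CC[C:4]1=[C:10](C)[O:3][CH2:9][O:7][C:6]1=[O:2]` requires two new bonds, O3-C9 and C6-O7. The step drawn here, read from left to right, is a [4+2] cycloaddition of an alpha-oxoketene with a carbonyl compound to a 1,3-dioxin-4-one. In the ketene partner, `CC[C:4](=[C:6]=[O:2])[C:10](C)=[O:3]`, C4 is doubly bonded to C6, and C6 is doubly bonded to O2. C4 also bears an ethyl group and C10, the carbonyl carbon of an acetyl group, whose oxygen is O3. The carbonyl partner, `[CH2:9]=[O:7]`, is formaldehyde, with C9 as its carbon and O7 as its oxygen. Along the four-atom chain from O3 through C10 and C4 to C6, O3-C10 drops to a single bond, C10-C4 rises to a double bond and C4-C6 drops to a single bond. In the formaldehyde unit, C9-O7 drops to a single bond. `CC[C:4]1=[C:10](C)[O:3][CH2:9][O:7][C:6]1=[O:2]` contains a new six-membered ring of four carbons and two oxygens. In this ring, C9 is a methylene carbon between O3 and O7, and C6 bears O2 as a carbonyl oxygen and O7 as an ester oxygen. Gas phase, electronic energies, barriers from the separated molecules; the geometries come from B3LYP-D3(BJ)/def2-SVP. +4.3 kcal/mol: by so much this step's barrier moves from B3LYP-D3(BJ)/def2-SVP, 2.4 kcal/mol, to ωB97M-V/def2-TZVP, 6.7 kcal/mol. The 86 steps of its class computed alike show +4.6 kcal/mol in the median for that change, eight of ten between +3.6 kcal/mol and +5.6 kcal/mol: this step lies inside that span. Take the barrier at B3LYP-D3(BJ)/def2-SVP of a next step computed alike and add the median of its class; the barrier at ωB97M-V/def2-TZVP should lie within 1.0 kcal/mol of that: the sum lay that near in eight of ten or more of the steps counted. Taken as it is, this step's barrier at B3LYP-D3(BJ)/def2-SVP misses the one at ωB97M-V/def2-TZVP by 4.3 kcal/mol; once the median is added the distance is 0.3 kcal/mol (the sum: 7.0 kcal/mol): within the allowance. This step belongs to the 86 steps counted.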